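`C1CC1[C:7]([CH:1]=[CH2:3])=[CH2:4].O=C/[CH:9]=[CH:2]/Cl`

Look at the ring of six reacting atoms that the saddle point closes: C3, C1, C7 and C4 from one molecule, C2 and C9 from the other. The four-carbon partner is `[CH2:3]=[CH:1][C:7](=[CH2:4])C1CC1`, with a cyclopropyl group on C7. The two-carbon partner is `O=C/[CH:9]=[CH:2]/Cl`, with the aldehyde group on C9 and the chlorine on C2. What has to happen? C3-C9 forms and C4-C2 forms. C3-C1 drops to a single bond, C7-C4 drops to a single bond, and C9-C2 drops to a single bond. C1-C7 rises to a double bond. That leaves you with `O=C[C@@H]1CC=C(C2CC2)C[C@H]1Cl`, a cyclohexene. The transition state is exo, and the four-carbon partner is s-cis in it.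

Now you ask the plain question: how high is the barrier? And at once a second one: the barrier in which sense? You need a convention to start with, and here it is: the level is ωB97M-V/def2-TZVP//B3LYP-D3(BJ)/def2-SVP in the gas phase and the energies are given in electronic energy, unless something else is named; a barrier is counted from the separated molecules. On those terms the climb comes out as a 16.7 kcal/mol barrier in electronic energy above the separated molecules at ωB97M-V/def2-TZVP//B3LYP-D3(BJ)/def2-SVP in the gas phase.

Now change the kind of energy. Zero-point energy is the vibrational energy that a molecule keeps even in its lowest vibrational state. With it you get an 18.4 kcal/mol barrier in electronic energy with zero-point energy above the separated molecules at ωB97M-V/def2-TZVP//B3LYP-D3(BJ)/def2-SVP in the gas phase. What does the enthalpy do? The computed answer is that going from electronic energy to enthalpy at B3LYP-D3(BJ)/def2-SVP in the gas phase moves the barrier, counted from the separated molecules, by 0.9 kcal/mol, which counts as about the same. Then comes the free energy, and there going from electronic energy to free energy (harmonic, 1 atm) at B3LYP-D3(BJ)/def2-SVP in the gas phase raises the barrier, counted from the separated molecules, by 15.0 kcal/mol. On the convention's own level you read a 31.7 kcal/mol barrier in free energy (harmonic, 1 atm) above the separated molecules at ωB97M-V/def2-TZVP//B3LYP-D3(BJ)/def2-SVP in the gas phase. Treat the low modes differently and you have a 32.2 kcal/mol barrier in free energy (low modes after Grimme, 1 atm) above the separated molecules at ωB97M-V/def2-TZVP//B3LYP-D3(BJ)/def2-SVP in the gas phase.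

Next, freeze the geometries and change only the level. What does each one give? Side by side, keeping the structures of the saddle point and of the minima on both sides as B3LYP-D3(BJ)/def2-SVP gave them, the barrier in electronic energy above the separated molecules in the gas phase is 8.7 kcal/mol at B3LYP-D3(BJ)/def2-SVP, 13.2 kcal/mol at B3LYP-D3(BJ)/def2-TZVP, 12.0 kcal/mol at M06-2X/6-31G(d), 15.6 kcal/mol at ωB97X-D/6-311+G(d,p) and 16.7 kcal/mol at ωB97M-V/def2-TZVP. Taken singly against the geometry's own level, set against B3LYP-D3(BJ)/def2-SVP, B3LYP-D3(BJ)/def2-TZVP//B3LYP-D3(BJ)/def2-SVP raises the barrier, counted from the separated molecules, by 4.5 kcal/mol, both in electronic energy in the gas phase. Likewise, set against B3LYP-D3(BJ)/def2-SVP, M06-2X/6-31G(d)//B3LYP-D3(BJ)/def2-SVP raises the barrier, counted from the separated molecules, by 3.3 kcal/mol, both in electronic energy in the gas phase. And set against B3LYP-D3(BJ)/def2-SVP, ωB97X-D/6-311+G(d,p)//B3LYP-D3(BJ)/def2-SVP raises the barrier, counted from the separated molecules, by 6.9 kcal/mol, both in electronic energy in the gas phase.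

Does a surrounding medium matter here? For acetonitrile, going from the gas phase to the SMD (solvation model based on density) continuum model of acetonitrile at B3LYP-D3(BJ)/def2-SVP, in electronic energy, moves the barrier, counted from the separated molecules, by 0.1 kcal/mol, which counts as about the same. For toluene, going from the gas phase to the SMD (solvation model based on density) continuum model of toluene at B3LYP-D3(BJ)/def2-SVP, in electronic energy, moves the barrier, counted from the separated molecules, by 0.2 kcal/mol, which counts as about the same.

One item is still open, the standard state. Which number do you quote at the other standard state, with the low modes treated after Grimme? You quote a 30.4 kcal/mol barrier in free energy (low modes after Grimme, 1 M) above the separated molecules at ωB97M-V/def2-TZVP//B3LYP-D3(BJ)/def2-SVP in the gas phase.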